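Two bonds have to be made in `c1ccc([N+:1](=[CH2:6])[O-:4])cc1.C[C:8]#[C:9]CC#N>>C[C:8]1=[C:9](CC#N)[CH2:6][N:1](c2ccccc2)[O:4]1`: C6-C9 and O4-C8. C6-N1 drops to a single bond. C9-C8 is triple on the left and double on the right. I read the new ring off the drawing: N1, O4, C8, C9 and C6, so five atoms. The phenyl ring stays on N1, the methyl group on C8 and the cyanomethyl group on C9.

As drawn, from left to right, this step is a 1,3-dipolar cycloaddition of a nitrone to an alkyne.

One saddle point lies between these two ends. How high is it? Which kind of energy do I quote, and from which zero do I count? I fix my convention now. Unless the sentence names something else, read every energy as electronic energy at ωB97M-V/def2-TZVP on geometries from B3LYP-D3(BJ)/def2-SVP in the gas phase and every barrier as measured from the separated molecules.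

On that footing the calculation gives a 9.6 kcal/mol barrier in electronic energy above the separated molecules at ωB97M-V/def2-TZVP//B3LYP-D3(BJ)/def2-SVP in the gas phase. Now I walk through the kinds of energy, one at a time. With zero-point energy included, the saddle point stands at an 11.0 kcal/mol barrier in electronic energy with zero-point energy above the separated molecules at ωB97M-V/def2-TZVP//B3LYP-D3(BJ)/def2-SVP in the gas phase. Enthalpy is my next stop, and the computed value is a 10.4 kcal/mol barrier in enthalpy above the separated molecules at ωB97M-V/def2-TZVP//B3LYP-D3(BJ)/def2-SVP in the gas phase. Free energy comes after that. The harmonic treatment yields a 25.0 kcal/mol barrier in free energy (harmonic, 1 atm) above the separated molecules at ωB97M-V/def2-TZVP//B3LYP-D3(BJ)/def2-SVP in the gas phase. I switch the treatment of the low modes and arrive at a 25.3 kcal/mol barrier in free energy (low modes after Grimme, 1 atm) above the separated molecules at ωB97M-V/def2-TZVP//B3LYP-D3(BJ)/def2-SVP in the gas phase.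

The standard state of a free energy for dissolved molecules fixes the concentration at which each species is counted, a molar concentration in place of a gas pressure. On that reference the harmonic treatment comes out as a 23.1 kcal/mol barrier in free energy (harmonic, 1 M) above the separated molecules at ωB97M-V/def2-TZVP//B3LYP-D3(BJ)/def2-SVP in the gas phase. The low-mode treatment there comes out as a 23.4 kcal/mol barrier in free energy (low modes after Grimme, 1 M) above the separated molecules at ωB97M-V/def2-TZVP//B3LYP-D3(BJ)/def2-SVP in the gas phase.

Now the zero itself. The two partners can form a complex on the way to the saddle point, and that minimum is a starting point of its own. Counting from it, I get a 17.5 kcal/mol barrier in electronic energy above the complex of the two partners at ωB97M-V/def2-TZVP//B3LYP-D3(BJ)/def2-SVP in the gas phase. The low-mode free energy from that zero is a 19.9 kcal/mol barrier in free energy (low modes after Grimme, 1 atm) above the complex of the two partners at ωB97M-V/def2-TZVP//B3LYP-D3(BJ)/def2-SVP in the gas phase. How far apart do the two zeros lie? Counted from the complex of the two partners the barrier in electronic energy at B3LYP-D3(BJ)/def2-SVP in the gas phase is 10.8 kcal/mol higher than counted from the separated molecules. The depth of the complex is no sharp number here: in a double-zeta basis close partners borrow each other's basis functions, and that lowers both the complex and the transition state by a few kcal/mol against the separated molecules.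

Where does the step lead? The step ends with a -47.6 kcal/mol reaction energy in electronic energy between the minima at the two ends of the path at ωB97M-V/def2-TZVP//B3LYP-D3(BJ)/def2-SVP in the gas phase. The same path has a -45.4 kcal/mol reaction energy in electronic energy between the minima at the two ends of the path at B3LYP-D3(BJ)/def2-SVP in the gas phase.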